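The step `CC(C)(C)[N+:9](=[CH2:5])[O-:6].CS[C:2]#[C:3]C>>CS[C:2]1=[C:3](C)[O:6][N:9](C(C)(C)C)[CH2:5]1` asks for two new bonds, C5-C2 and O6-C3. No bond is drawn as broken: C5-N9 drops to a single bond, and C2-C3, a triple bond on the left, stands as a double bond on the right. The product holds a five-membered ring of C2, C3, O6, N9 and C5.

The step drawn here, read from left to right, is a 1,3-dipolar cycloaddition of a nitrone to an alkyne.

What has to be known before any barrier means anything? The level at which the structures were found. The saddle point and the minima on both sides were optimised at B3LYP-D3(BJ)/def2-SVP in the gas phase, and every other level here is a single point on those geometries. Two questions stay open. How high is the barrier at each of these levels? And how far does each number stand from the one at the geometry's own level?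

Energies are given in electronic energy at B3LYP-D3(BJ)/def2-SVP in the gas phase and a barrier is counted from the separated molecules, unless something else is named.

The starting point has to be the level that produced the structures, and there the calculation finds a barrier of 5.8 kcal/mol at B3LYP-D3(BJ)/def2-SVP in the gas phase, in electronic energy, above the separated molecules. What does a change of basis set alone give? That single point comes to a barrier of 10.2 kcal/mol at B3LYP-D3(BJ)/def2-TZVP//B3LYP-D3(BJ)/def2-SVP in the gas phase, in electronic energy, above the separated molecules. And what is the figure for the third level, which carries another basis set again? This single point yields a barrier of 14.1 kcal/mol at B3LYP/6-31G(d)//B3LYP-D3(BJ)/def2-SVP in the gas phase, in electronic energy, above the separated molecules. Two further functionals remain to be asked. One of them brings a barrier of 11.9 kcal/mol at M06-2X/def2-TZVP//B3LYP-D3(BJ)/def2-SVP in the gas phase, in electronic energy, above the separated molecules. The other brings a barrier of 11.3 kcal/mol at ωB97X-D/6-311+G(d,p)//B3LYP-D3(BJ)/def2-SVP in the gas phase, in electronic energy, above the separated molecules.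

Each level also owes an account of the product side. The geometry's own level places the step at a reaction energy of -50.7 kcal/mol at B3LYP-D3(BJ)/def2-SVP in the gas phase, in electronic energy, between the separate, relaxed molecules of the two sides. With the change of basis set comes a reaction energy of -43.5 kcal/mol at B3LYP-D3(BJ)/def2-TZVP//B3LYP-D3(BJ)/def2-SVP in the gas phase, in electronic energy, between the separate, relaxed molecules of the two sides. The third level has a reaction energy of -44.9 kcal/mol at B3LYP/6-31G(d)//B3LYP-D3(BJ)/def2-SVP in the gas phase, in electronic energy, between the separate, relaxed molecules of the two sides. For the two remaining functionals, the step shows a reaction energy of -48.0 kcal/mol at M06-2X/def2-TZVP//B3LYP-D3(BJ)/def2-SVP in the gas phase, in electronic energy, between the separate, relaxed molecules of the two sides and a reaction energy of -50.6 kcal/mol at ωB97X-D/6-311+G(d,p)//B3LYP-D3(BJ)/def2-SVP in the gas phase, in electronic energy, between the separate, relaxed molecules of the two sides.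

How far, then, does each barrier stand from the one at the geometry's own level? The levels come in the same order as before. In electronic energy in the gas phase, the change from B3LYP-D3(BJ)/def2-SVP to B3LYP-D3(BJ)/def2-TZVP//B3LYP-D3(BJ)/def2-SVP raises the barrier, counted from the separated molecules, by 4.4 kcal/mol. Next, in electronic energy in the gas phase, the change from B3LYP-D3(BJ)/def2-SVP to B3LYP/6-31G(d)//B3LYP-D3(BJ)/def2-SVP raises the barrier, counted from the separated molecules, by 8.3 kcal/mol. For the third of the single points, in electronic energy in the gas phase, the change from B3LYP-D3(BJ)/def2-SVP to M06-2X/def2-TZVP//B3LYP-D3(BJ)/def2-SVP raises the barrier, counted from the separated molecules, by 6.1 kcal/mol. Finally, in electronic energy in the gas phase, the change from B3LYP-D3(BJ)/def2-SVP to ωB97X-D/6-311+G(d,p)//B3LYP-D3(BJ)/def2-SVP raises the barrier, counted from the separated molecules, by 5.5 kcal/mol.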